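A: `[Pd+:3]<-1(<-[P:6](C)(CCC[P:4]1(C)C)C)[CH2:5][CH2:1]c1cc(cc(OCCC)c1OC)Cc1c(nc(N)nc1)N>>[PdH+:3]<-1<-2(<-[P:6](C)(CCC[P:4]2(C)C)C)<-[CH:1](c2c(OC)c(cc(Cc3cnc(nc3N)N)c2)OCCC)=[CH2:5]1` Start at the far end, the pyrimidine ring. An amino group stands between its ring nitrogens, and another sits beside the carbon that holds the methylene bridge.

B: Where does the bridge lead?

A: To a benzene ring. Walking round it from the bridge, we pass a ring hydrogen, then a propoxy group, then a methoxy group on the neighbouring carbon. The next carbon holds C1.

B: And from C1 onward?

A: C1 carries H1 and another hydrogen. Its chain continues to C5, a methylene carbon, and C5 sits on Pd3, the end of our walk.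

B: Where do the shapes at each point come from?

A: The energies and geometries are those of OrbMol v2 (a neural network potential).

B: What else sits on Pd3?

A: The ligands on Pd3 at the start include bis(dimethylphosphino)propane. P4 and P6 each carry methyl groups, and a chain of methylene groups links them, completing a ring through Pd3.

B: What charge does the system carry?

A: The system bears a single positive charge overall, with no counterion.

B: Which atoms take part?

A: What happens here is the loss of a beta hydrogen from a cationic palladium alkyl to the metal. In the drawing Pd3-H1 forms while C1-H1 breaks; C1 joins Pd3 as part of the bound alkene.

B: Does the drawing hide any contact?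

A: The drawing leaves it out, but at the start H1 and C1 are already held by Pd3, an agostic contact.

B: What stands opposite what on Pd3?

A: At the start C5 stands across Pd3 from P6, at the end the former H1 from P4, and no rearranged form was examined.

B: Let us follow H1 through the step.

A: C1-H1 moves from 1.17 Å in the starting form to 1.69 Å at the top of the barrier. Pd3-H1 goes from 1.59 Å at the top of the barrier to 1.57 Å in the final form.

B: And the carbons?

A: Pd3-C1 is 2.37 Å in the starting form and 2.30 Å at the top of the barrier. C5-C1 moves from 1.50 Å through 1.41 Å at the top of the barrier to 1.37 Å. At the top of the barrier Pd3-C5 measures 2.15 Å; it is 2.03 Å in the starting form and 2.29 Å in the final form.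

B: What do the phosphorus atoms do meanwhile?

A: Pd3-P4 runs from 2.24 Å through 2.32 Å at the top of the barrier to 2.36 Å. At the top of the barrier Pd3-P6 reads 2.28 Å; it is 2.35 Å in the starting form and 2.24 Å in the final form. In the starting form the angle C5-Pd3-P4 is 91°, at the top of the barrier 92°, in the final form 85°.

B: Now the energies. How were they obtained?

A: OrbMol v2 approximates ωB97M-V/def2-TZVPD, and a small network trained at this level on similar steps corrected its electronic energies.

B: And vibrations?

A: Zero-point energy is left out of the electronic energies, while a hydrogen moves in this step. Gas-phase electronic energy is meant, counted from the first minimum. The system makes a climb of 5.1 kcal/mol to the saddle point. A single initial conformer lies behind the barrier.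

B: Where does it finish?

A: The step ends 3.0 kcal/mol above its start. In one direction, forward or back, the barrier is near the error of the method.

B: What about the neighbouring steps?

A: The other steps of the cycle were left out.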